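`N#Cc1ccc([CH2:7][C:9](=[O:8])[N-:4][Br:1])cc1`

When you exchange the ring on C7 for one with another group at its far end, what becomes of the barrier, and which other quantity changes along with it?

Begin with one member as drawn, the 4-cyanophenyl one: `N#Cc1ccc([CH2:7][C:9](=[O:8])[N-:4][Br:1])cc1>>N#Cc1ccc([CH2:7][N:4]=[C:9]=[O:8])cc1.[Br-:1]`. Read it atom by atom. N4 bears the negative charge and is bonded to Br1 and to C9. C9 is the carbonyl carbon, with O8 on it, and C7 is the methylene carbon between C9 and the ring. What must happen to reach the right-hand side? C7 has to pass from C9 to N4, and Br1 has to depart as bromide. Put in terms of bonds, C7-N4 forms, C7-C9 breaks and N4-Br1 breaks, while C9-N4 rises to a double bond. You end with a chain of N4, C9 and O8 on C7. All four members share these changes, with the same labels on the same atoms.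

What differs, then? Only the group on the ring. The 4-methoxyphenyl member, `COc1ccc([CH2:7][C:9](=[O:8])[N-:4][Br:1])cc1`, has a methoxy group where the cyano group stood. The 4-chlorophenyl member, `[O:8]=[C:9]([CH2:7]c1ccc(Cl)cc1)[N-:4][Br:1]`, has a chlorine atom there, and the 4-(methoxycarbonyl)phenyl member, `COC(=O)c1ccc([CH2:7][C:9](=[O:8])[N-:4][Br:1])cc1`, has an ester group. In every case that group sits on the ring carbon opposite the one that bears C7, and it is bonded to none of the reacting atoms. You can sort the four by the atom that joins the group to the ring. In the 4-cyanophenyl and 4-(methoxycarbonyl)phenyl members it is a carbon with a multiple bond of its own, in the 4-methoxyphenyl member it is an oxygen, and in the 4-chlorophenyl member it is the chlorine itself.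

That leaves you with three questions to carry along. How high is the barrier in each member? What is the energy of the whole reaction in each? And what does the transition state look like from member to member, in its bond changes, its distances and its charges?

Take the barriers. One convention comes before any energy: what follows is electronic energy at ωB97M-V/def2-TZVP on geometries from B3LYP-D3(BJ)/ma-def2-SVP (with p functions on hydrogen) in a conductor-like polarizable continuum model of water wherever nothing else is named, with each barrier counted from the reactant at its lowest located minimum; the geometries were optimised in that medium too. Now put two members side by side: the barrier in electronic energy above the reactant at its lowest located minimum at ωB97M-V/def2-TZVP//B3LYP-D3(BJ)/ma-def2-SVP (with p functions on hydrogen) in a conductor-like polarizable continuum model of water for the 4-cyanophenyl member, 20.1 kcal/mol, is higher than that for the 4-methoxyphenyl member, 18.7 kcal/mol. For the remaining pair, the barrier in electronic energy above the reactant at its lowest located minimum at ωB97M-V/def2-TZVP//B3LYP-D3(BJ)/ma-def2-SVP (with p functions on hydrogen) in a conductor-like polarizable continuum model of water for the 4-chlorophenyl member, 19.4 kcal/mol, and that for the 4-(methoxycarbonyl)phenyl member, 19.8 kcal/mol, are about the same. How wide is the whole spread? The calculation gives a range of 1.4 kcal/mol between the lowest and the highest value of the barrier in electronic energy above the reactant at its lowest located minimum at ωB97M-V/def2-TZVP//B3LYP-D3(BJ)/ma-def2-SVP (with p functions on hydrogen) in a conductor-like polarizable continuum model of water in the series. A second reading of the spread is a range of 2.4 kcal/mol between the lowest and the highest value of the barrier in electronic energy above the reactant at its lowest located minimum at B3LYP-D3(BJ)/ma-def2-SVP (with p functions on hydrogen) in a conductor-like polarizable continuum model of water in the series.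

Take the energy of the whole reaction next, one member at a time. Going through them in the order you met them, you have a reaction energy for the 4-cyanophenyl member of -34.1 kcal/mol in electronic energy between the separate, relaxed molecules of the two sides at ωB97M-V/def2-TZVP//B3LYP-D3(BJ)/ma-def2-SVP (with p functions on hydrogen) in a conductor-like polarizable continuum model of water. Then comes a reaction energy for the 4-methoxyphenyl member of -36.1 kcal/mol in electronic energy between the separate, relaxed molecules of the two sides at ωB97M-V/def2-TZVP//B3LYP-D3(BJ)/ma-def2-SVP (with p functions on hydrogen) in a conductor-like polarizable continuum model of water. The chlorine-bearing ring brings a reaction energy for the 4-chlorophenyl member of -35.1 kcal/mol in electronic energy between the separate, relaxed molecules of the two sides at ωB97M-V/def2-TZVP//B3LYP-D3(BJ)/ma-def2-SVP (with p functions on hydrogen) in a conductor-like polarizable continuum model of water. The ester closes the round with a reaction energy for the 4-(methoxycarbonyl)phenyl member of -34.6 kcal/mol in electronic energy between the separate, relaxed molecules of the two sides at ωB97M-V/def2-TZVP//B3LYP-D3(BJ)/ma-def2-SVP (with p functions on hydrogen) in a conductor-like polarizable continuum model of water.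

Now go to the saddle point itself. For this you need bond orders and charges, and the bond orders are of Wiberg's kind, in the IAO basis and the charges are IAO charges, at B3LYP-D3(BJ)/ma-def2-SVP (with p functions on hydrogen). Where on the way from reactant to product does the transition state stand? The transition state is central in all four members. In terms of bond order, the three forming and breaking bonds have made 45% of their change in bond order on average at the transition state of the 4-cyanophenyl member, and the three forming and breaking bonds have made 43% of their change in bond order on average at the transition state of the 4-methoxyphenyl member. Beside these, the three forming and breaking bonds have made 44% of their change in bond order on average at the transition state of the 4-chlorophenyl member, and the three forming and breaking bonds have made 45% of their change in bond order on average at the transition state of the 4-(methoxycarbonyl)phenyl member.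

An average can hide a lot, so ask which of the three bonds has come furthest. Start with the methoxy ring, where the calculation ranks all three. At the transition state of the 4-methoxyphenyl member, N4-Br1 is further along than C7-C9, and at the transition state of the 4-methoxyphenyl member, C7-C9 is further along than C7-N4. What about the cyano ring? At the transition state of the 4-cyanophenyl member, N4-Br1 is further along than C7-N4, and N4-Br1 is further along than C7-C9 at the transition state of the 4-cyanophenyl member. And the chlorine-bearing ring? At the transition state of the 4-chlorophenyl member, C7-N4 is less advanced than N4-Br1, and at the transition state of the 4-chlorophenyl member, C7-C9 is less advanced than N4-Br1. The ester is the last to check: at the transition state of the 4-(methoxycarbonyl)phenyl member, N4-Br1 is further along than C7-N4, and N4-Br1 is further along than C7-C9 at the transition state of the 4-(methoxycarbonyl)phenyl member.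

How evenly do the bonds change overall? Here the calculation assigns a synchronicity of 0.77 at the transition state of the 4-cyanophenyl member and a synchronicity of 0.74 at the transition state of the 4-methoxyphenyl member. The other two members carry a synchronicity of 0.76 at the transition state of the 4-chlorophenyl member and a synchronicity of 0.77 at the transition state of the 4-(methoxycarbonyl)phenyl member.

Now one length. Br1 is on its way out, so how far from N4 has it gone at the saddle point? You find an N4-Br1 distance of 2.57 Å at the transition state of the 4-cyanophenyl member and an N4-Br1 distance of 2.56 Å at the transition state of the 4-methoxyphenyl member. Alongside these stand an N4-Br1 distance of 2.57 Å at the transition state of the 4-chlorophenyl member and an N4-Br1 distance of 2.57 Å at the transition state of the 4-(methoxycarbonyl)phenyl member.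

Last come the charges. As drawn, the negative charge starts on N4 and ends on the bromide. Where is it while the bonds are changing? Reading the nitrogen member by member, you meet -0.36 e on N4 at the transition state of the 4-cyanophenyl member and -0.38 e on N4 at the transition state of the 4-methoxyphenyl member. Next to them stand -0.37 e on N4 at the transition state of the 4-chlorophenyl member and -0.37 e on N4 at the transition state of the 4-(methoxycarbonyl)phenyl member. The departing bromine shows -0.70 e on Br1 at the transition state of the 4-cyanophenyl member and -0.70 e on Br1 at the transition state of the 4-methoxyphenyl member. Its remaining two entries are -0.70 e on Br1 at the transition state of the 4-chlorophenyl member and -0.70 e on Br1 at the transition state of the 4-(methoxycarbonyl)phenyl member.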